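Which bonds have to be made and broken in `[H]/N=[C:4](\C)[N:6](N)[CH:8]=[O:2]>>[H]/N=[C:4](\C)[O:2]/[CH:8]=[N:6]/N`, and how far does its barrier differ between two kinds of calculation?

C4-O2 has to be made and N6-C4 has to be broken. A carbon-oxygen bond forms, a carbon-nitrogen bond breaks, a carbon-nitrogen single bond becomes a double bond and a carbon-oxygen double bond becomes a single bond: this pattern the step shares with the other members of its class, steps that start from one molecule, all from two public data sets, all recomputed alike. Membership goes by the changing bonds and by which of them share an atom, not by what else the molecule bears; the largest member has 10 non-hydrogen atoms.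

Start with the reactant, an open chain with no ring. C4 carries a methyl group, a double bond to a nitrogen bearing one hydrogen, and a single bond to N6. N6 has three neighbours: C4, C8 and the nitrogen of an amino group. C8 is a formyl carbon, with one hydrogen and a double bond to O2. The four reacting atoms are linked in the sequence O2, C8, N6, C4, and O2 and C4 share no bond as drawn. At the saddle point these reacting atoms form a ring of four atoms. In the same step N6-C8 rises to a double bond and C8-O2 drops to a single bond. The product is an open chain as well. In it O2 is a single-bonded oxygen bridging C4 and C8, C4 bears O2 in the place of N6, and N6 bears only C8 and the amino nitrogen.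

The geometries come from B3LYP-D3(BJ)/def2-SVP; the barriers, electronic energies in the gas phase, count from the minimum at the reactant end of the path. This step's barrier is 59.6 kcal/mol at B3LYP/def2-SVP and 60.3 kcal/mol at B3LYP-D3(BJ)/def2-SVP: it moves by +0.7 kcal/mol. In its class, 122 steps computed alike, the same change comes to +0.3 kcal/mol in the median and to between -0.5 kcal/mol and +1.0 kcal/mol in eight of ten: this step lies inside that span. A small median move, +0.3 kcal/mol: the allowance is what to mind; for a next step of this class computed alike, add the class's median to its barrier at B3LYP/def2-SVP and allow 0.8 kcal/mol either way for the barrier at B3LYP-D3(BJ)/def2-SVP: the sum lay that near in eight of ten or more of the steps counted. 0.7 kcal/mol is this step's miss with nothing added, 0.4 kcal/mol its miss with the median added (59.6 kcal/mol gives 59.9 kcal/mol, against 60.3 kcal/mol at B3LYP-D3(BJ)/def2-SVP); the second is within the allowance. This step belongs to the 122 steps counted.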